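`[CH:1]#[N+:9][O-:8].C[C:2](C(F)(F)F)=[O:5]`

Two bonds have to be made here, C1-O5 and O8-C2, in `[CH:1]#[N+:9][O-:8].C[C:2](C(F)(F)F)=[O:5]>>C[C@@:2]1(C(F)(F)F)[O:8][N:9]=[CH:1][O:5]1`. In the same step C1-N9 drops to a double bond and O5-C2 drops to a single bond.

As drawn, from left to right, this step is a 1,3-dipolar cycloaddition of a nitrile oxide to a carbonyl group.

Take the left-hand molecule first, `[CH:1]#[N+:9][O-:8]`: a chain of three atoms, C1, N9 and O8, with one hydrogen on C1 and no other substituent. C1 is triply bonded to N9, N9 carries the formal plus charge, O8 carries the formal minus charge, and the molecule is neutral overall. So the two ends of the dipole are C1 and O8.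

The partner, `C[C:2](=[O:5])C(F)(F)F`, is trifluoroacetone, a ketone. Its carbonyl carbon C2 carries a methyl group and a trifluoromethyl group, and its double bond runs to O5. The three fluorines all stand on the one carbon next to C2. This molecule also brings two reacting ends, C2 and O5. The pairing as drawn joins the carbon end of the nitrile oxide to the carbonyl oxygen, and its oxygen end to the carbonyl carbon. Every atom of both molecules ends up in the product; nothing leaves.

The product, `C[C@:2]1(C(F)(F)F)[O:5][CH:1]=[N:9][O:8]1`, has a new five-membered ring of C2, O8, N9, C1 and O5, with both formal charges gone. C1 now bears its hydrogen, O5 and a double bond to N9. C2 now bears the methyl group, the trifluoromethyl group, O5 and O8. These are four different substituents. C2 is a stereocentre in the product, drawn as one configuration.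

Electronic energies in the gas phase, barriers from the separated molecules; both levels on geometries from B3LYP-D3(BJ)/def2-SVP. From B3LYP-D3(BJ)/def2-SVP to ωB97M-V/def2-TZVP this step's barrier goes from 10.3 kcal/mol to 12.4 kcal/mol: by +2.1 kcal/mol. For that change the class's median is +2.0 kcal/mol over 42 steps computed alike; eight of ten lie between +1.5 kcal/mol and +2.7 kcal/mol; this step lies inside that span. In eight of ten or more of these steps the class's median, added to the barrier at B3LYP-D3(BJ)/def2-SVP, gave the barrier at ωB97M-V/def2-TZVP to within 0.7 kcal/mol: on a next step of the class computed alike allow for that much. For this step too the sum came within the allowance: 12.3 kcal/mol, 0.1 kcal/mol from its barrier at ωB97M-V/def2-TZVP; without the median added the miss is 2.1 kcal/mol; this step is itself among the 42 steps counted.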